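Two bonds have to be made in `F/[CH:5]=[CH:4]/[CH:7]=[CH2:2].FC(F)(F)c1cccc([CH:9]=[O:6])c1>>FC(F)(F)c1cccc([C@H:9]2[C@@H:5](F)[CH:4]=[CH:7][CH2:2][O:6]2)c1`: C5-C9 and C2-O6. The carbonyl bond C9-O6 drops to a single bond. In the four-carbon chain, C5-C4 and C7-C2 each drop to a single bond, and C4-C7 rises to a double bond. The six atoms C9, C5, C4, C7, C2 and O6 close into one ring, and the fluorine stays on C5.

What is changed between the two reactions? The diene `C=C/C=C/F` is the same in both. The aldehyde differs: `[O:6]=[CH:9]c1cccc(C(F)(F)F)c1` bears a 3-(trifluoromethyl)phenyl group on C9, and `[O:6]=[CH:9]c1ccccc1Cl` bears a 2-chlorophenyl group on C9. The varied group sits directly on C9, an atom that gains a bond. In the 2-chlorophenyl group the chlorine stands on the ring carbon next to the point of attachment. In the 3-(trifluoromethyl)phenyl group the trifluoromethyl group stands one carbon on from that.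

What does this exchange do to the barrier? What follows is electronic energy at ωB97M-V/def2-TZVP on geometries from B3LYP-D3(BJ)/def2-SVP in the gas phase, with each barrier counted from the separated molecules, wherever nothing else is named. Going from the 2-chlorophenyl member to the 3-(trifluoromethyl)phenyl member lowers the barrier in electronic energy above the separated molecules at ωB97M-V/def2-TZVP//B3LYP-D3(BJ)/def2-SVP in the gas phase by 1.1 kcal/mol, from 25.7 kcal/mol to 24.6 kcal/mol.

Next come the transition states, one member beside the other. Both are endo, and in each the reacting atoms form a ring of six atoms. C5-C9 joins the fluorinated end of the diene to the carbon that bears the varied group. C2-O6 joins the methylene end of the diene to the carbonyl oxygen. By bond order is meant the Wiberg bond order in the IAO basis, at B3LYP-D3(BJ)/def2-SVP. Has C5-C9 come further than C2-O6 in either member? C2-O6 and C5-C9 are about equally far along at the transition state of the 2-chlorophenyl member, and C2-O6 and C5-C9 are about equally far along at the transition state of the 3-(trifluoromethyl)phenyl member.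

Do the two members part in how their bonds change? The two members are about the same in the mean share of their change in bond order that the two forming bonds have made, the share of its change in bond order that C5-C9 has made, the share of its change in bond order that C2-O6 has made and the synchronicity, all at the transition state.

Where on the path does the saddle point stand? The transition state is central in both members.

Where does the step end? Each reaction closes a six-membered ring that holds O6, with the fluorine on C5 and the aryl group on C9: `F[C@H]1C=CCO[C@H]1c1cccc(C(F)(F)F)c1` and `F[C@@H]1C=CCO[C@@H]1c1ccccc1Cl`. Set side by side, the reaction energy in electronic energy between the separate, relaxed molecules of the two sides at ωB97M-V/def2-TZVP//B3LYP-D3(BJ)/def2-SVP in the gas phase for the 3-(trifluoromethyl)phenyl member, -24.7 kcal/mol, is higher than that for the 2-chlorophenyl member, -26.3 kcal/mol.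

What of the two barriers at the level that supplied the geometries? The barrier in electronic energy above the separated molecules at B3LYP-D3(BJ)/def2-SVP in the gas phase for the 3-(trifluoromethyl)phenyl member, 18.8 kcal/mol, is lower than that for the 2-chlorophenyl member, 19.9 kcal/mol.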